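Exam question: trace the step `[CH2:2]=[NH+:6][CH2-:1].CO[C:5](C)=[CH2:4]>>CO[C@@:5]1(C)[CH2:1][NH:6][CH2:2][CH2:4]1` along its path from the two reactants to the ring, and state where its transition state lies and how its two new bonds change.

The ring of atoms in which the bonds change holds five atoms: C1, N6 and C2 come from `[CH2:2]=[NH+:6][CH2-:1]`, and C4 and C5 come from `[CH2:4]=[C:5](C)OC`. In the dipole, N6 is the middle atom and bears one hydrogen and the positive formal charge; C2 is a methylene end joined to N6 by a double bond, and C1 is a methylene end with the negative formal charge. In the alkene, C4 is the methylene end and C5 carries a methoxy group and a methyl group, with a double bond between these two carbons. As drawn, from left to right, this step is a 1,3-dipolar cycloaddition of an azomethine ylide to an alkene.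

The product as drawn, `CO[C@:5]1(C)[CH2:4][CH2:2][NH:6][CH2:1]1`, is a neutral ring of five atoms: N6 still carries its hydrogen, and C5 carries the methoxy group, the methyl group and two ring bonds. Two bonds form, C2-C4 and C1-C5. C2-N6 drops to a single bond, and C4-C5 drops to a single bond. In the calculation the transition state is endo, with the methyl group on C5 as the reference group.

Two conventions hold for all that comes next. In this account, unless something else is named, an energy here is an electronic energy at B3LYP-D3(BJ)/def2-SVP in the gas phase and a barrier is counted from the complex of the two partners. For the bonds, by bond order is meant the Wiberg bond order in the IAO basis, by charge the IAO charge.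

The atoms to watch are the pairs that the new bonds join, C2 with C4 and C1 with C5. For these two pairs on the climb, the point at 26% of the stretch of the path in which the bonds change has an electronic energy at B3LYP-D3(BJ)/def2-SVP in the gas phase of 8.6 kcal/mol above the complex of the two partners, with 2.60 Å for C2-C4 (bond order 0.15), 2.56 Å for C1-C5 (0.14).

Where does the transition state lie? The transition state is reached at 40% of the stretch of the path in which the bonds change. The structure at that place has a barrier of 10.2 kcal/mol in electronic energy above the complex of the two partners at B3LYP-D3(BJ)/def2-SVP in the gas phase. Beside that value stands a barrier of 11.6 kcal/mol in electronic energy above the complex of the two partners at ωB97M-V/def2-TZVP//B3LYP-D3(BJ)/def2-SVP in the gas phase.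

How far have the forming bonds changed at the transition state? The two forming bonds have made 29% of their change in bond order at the transition state, on average: by that measure (under 40% early, over 60% late) it is early; where it lies on the way, in per cent of the stretch, is another measure.

Then look at C2-C4 and C1-C5 once more: the point at 49% of the stretch of the path in which the bonds change has an electronic energy at B3LYP-D3(BJ)/def2-SVP in the gas phase of 8.9 kcal/mol above the complex of the two partners, with 2.32 Å for C2-C4 (bond order 0.43), 2.27 Å for C1-C5 (0.40).

At 49% of that stretch the path is not yet at its end: the energy there lies 61.4 kcal/mol above the minimum at the product end of the path. The step has a -52.5 kcal/mol reaction energy in electronic energy between the minima at the two ends of the path at B3LYP-D3(BJ)/def2-SVP in the gas phase.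

Do C2-C4 and C1-C5 change together or one after the other? Along the path C2-C4 and C1-C5 change together. This step's reaction energy is better taken from ωB97M-V/def2-TZVP, which on the same geometries gives -61.6 kcal/mol.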